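What happens to the barrier of this ring closure when the dimethylcarbamoyl group is replaced by a 4-cyanophenyl group?

Start with the drawings. The diene `[CH2:2]=[CH:9][C:7](=[CH2:5])Br` is the same in both members and carries bromine on C7. Its partner is the aldehyde `CN(C)C(=O)C[CH:1]=[O:3]` in one member and the aldehyde `N#Cc1ccc(C[CH:1]=[O:3])cc1` in the other. In each pairing, C2-C1 forms and C5-O3 forms. C9-C7 rises to a double bond, while C2-C9, C5-C7 and C1-O3 drop to single bonds. The drawn product `CN(C)C(=O)C[C@H]1CC=C(Br)CO1` holds a six-membered ring with one oxygen in it, and the other member's product has the same ring.

The changed group sits on the methylene bonded to C1, one atom away from a reacting atom. The dimethylcarbamoyl group joins that methylene through its carbonyl carbon. The 4-cyanophenyl group joins it through a ring carbon, with the cyano group at the opposite end of the ring.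

The forecaster reasoned that the barrier would depend mostly on the electrophilic character of C1. It reasoned that the amide carbonyl would pull on C1 through the single methylene. It expected the cyano effect to be diluted on its way through the ring and the methylene. The forecaster concluded that the dimethylcarbamoyl member would have the lower barrier, and it guessed a size for the gap.

Note the convention first: what follows is electronic energy at ωB97M-V/def2-TZVP on geometries from B3LYP-D3(BJ)/def2-SVP in the gas phase, with each barrier counted from the separated molecules, wherever nothing else is named. The blind forecast that the dimethylcarbamoyl member would have the lower barrier does not hold: the barrier in electronic energy above the separated molecules at ωB97M-V/def2-TZVP//B3LYP-D3(BJ)/def2-SVP in the gas phase for the dimethylcarbamoyl member, 25.3 kcal/mol, is higher than that for the 4-cyanophenyl member, 24.0 kcal/mol. On the size of the gap, the blind forecast of 1.5 kcal/mol for the gap by which the dimethylcarbamoyl member would lie below the other, both barriers taken in electronic energy above the separated molecules at ωB97M-V/def2-TZVP//B3LYP-D3(BJ)/def2-SVP in the gas phase, came out 2.8 kcal/mol too large. In the comparison of the two members, the barrier in electronic energy above the separated molecules at ωB97M-V/def2-TZVP//B3LYP-D3(BJ)/def2-SVP in the gas phase of the 4-cyanophenyl member lies 1.3 kcal/mol below that of the dimethylcarbamoyl member.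

Now look at the transition states, where the reacting atoms form a ring of six atoms, endo in each member. By bond order is meant the Wiberg bond order in the IAO basis, by charge the IAO charge, at B3LYP-D3(BJ)/def2-SVP. The bonds to ask about are C2-C1, at the aldehyde carbon beside the changed group, and then C5-O3. The two members are about the same in the share of its change in bond order that C2-C1 has made, the share of its change in bond order that C5-O3 has made, the charge on C2, the charge on C5, the charge on C1 and the charge on O3, all at the transition state. As for the position on the path, the transition state is central in both members.

For the products, the reaction energy in electronic energy between the separate, relaxed molecules of the two sides at ωB97M-V/def2-TZVP//B3LYP-D3(BJ)/def2-SVP in the gas phase for the dimethylcarbamoyl member, -29.5 kcal/mol, and that for the 4-cyanophenyl member, -30.4 kcal/mol, are about the same. Finally, on the barriers again, the barrier in electronic energy above the separated molecules at B3LYP-D3(BJ)/def2-SVP in the gas phase for the 4-cyanophenyl member, 17.0 kcal/mol, is lower than that for the dimethylcarbamoyl member, 19.7 kcal/mol.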